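`FC(F)(F)O[C:6](/[CH:1]=[CH:8]/CCCC[CH:4]=[CH2:9])=[CH2:5]`

Start with what the drawing can vouch for. A trifluoromethoxy group sits on C6, which also carries the methylene end C5. C1 and C8 each bear one hydrogen, and a chain of four methylene groups runs from C8 to C4, whose neighbour C9 is the second methylene end. The reaction as drawn is `FC(F)(F)O[C:6](/[CH:1]=[CH:8]/CCCC[CH:4]=[CH2:9])=[CH2:5]>>FC(F)(F)O[C:6]1=[CH:1][C@H:8]2CCCC[C@@H:4]2[CH2:9][CH2:5]1`. As drawn, from left to right, this step is an intramolecular Diels-Alder reaction. What must change? C8-C4 and C5-C9 form. C1-C6 rises to a double bond, while C8-C1, C6-C5 and C4-C9 each drop to a single bond. The product holds two six-membered rings that share one bond, and one of those rings carries the trifluoromethoxy group. At the saddle point the ring fusion at C8-C4 is trans.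

How high is the barrier of this step? A sceptic asks first what that question means, for one and the same saddle point can be quoted as several numbers. Which kind of energy is meant, and which level? A convention comes before any figure: the level is ωB97M-V/def2-TZVP//B3LYP-D3(BJ)/def2-SVP in the gas phase and the energies are given in electronic energy, unless something else is named; a barrier is counted from the reactant at its lowest located minimum. On that footing the saddle point stands at a barrier of 25.9 kcal/mol in electronic energy above the reactant at its lowest located minimum at ωB97M-V/def2-TZVP//B3LYP-D3(BJ)/def2-SVP in the gas phase.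

What happens once the nuclei are allowed their vibrations? Adding the zero-point term, the calculation arrives at a barrier of 26.8 kcal/mol in electronic energy with zero-point energy above the reactant at its lowest located minimum at ωB97M-V/def2-TZVP//B3LYP-D3(BJ)/def2-SVP in the gas phase. The next kind of energy to ask about is enthalpy, and there the step has a barrier of 25.3 kcal/mol in enthalpy above the reactant at its lowest located minimum at ωB97M-V/def2-TZVP//B3LYP-D3(BJ)/def2-SVP in the gas phase. Free energy comes next, with a barrier of 30.9 kcal/mol in free energy (harmonic, 1 atm) above the reactant at its lowest located minimum at ωB97M-V/def2-TZVP//B3LYP-D3(BJ)/def2-SVP in the gas phase. Does the treatment of the low modes matter? The answer is a barrier of 29.3 kcal/mol in free energy (low modes after Grimme, 1 atm) above the reactant at its lowest located minimum at ωB97M-V/def2-TZVP//B3LYP-D3(BJ)/def2-SVP in the gas phase. One convention is still unexamined. The standard state of a free energy for a dissolved species is the fixed concentration to which that free energy refers. With that reference changed, the harmonic figure becomes a barrier of 30.9 kcal/mol in free energy (harmonic, 1 M) above the reactant at its lowest located minimum at ωB97M-V/def2-TZVP//B3LYP-D3(BJ)/def2-SVP in the gas phase. The low-mode figure becomes a barrier of 29.3 kcal/mol in free energy (low modes after Grimme, 1 M) above the reactant at its lowest located minimum at ωB97M-V/def2-TZVP//B3LYP-D3(BJ)/def2-SVP in the gas phase.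

A further question remains: how much of the electronic figure belongs to the chosen level? Here the structures stay untouched and the energy method alone is exchanged. With the saddle point and the minima on both sides kept as optimised at B3LYP-D3(BJ)/def2-SVP, the barrier in electronic energy above the reactant at its lowest located minimum in the gas phase comes to 19.4 kcal/mol at B3LYP-D3(BJ)/def2-SVP, 18.1 kcal/mol at PBE0-D3(BJ)/def2-SVP, 21.1 kcal/mol at PBE0-D3(BJ)/def2-TZVP, 23.2 kcal/mol at ωB97X-D/def2-SVP and 25.9 kcal/mol at ωB97M-V/def2-TZVP. What does each level do against the one that supplied the geometries? In electronic energy in the gas phase, the change from B3LYP-D3(BJ)/def2-SVP to PBE0-D3(BJ)/def2-SVP//B3LYP-D3(BJ)/def2-SVP lowers the barrier, counted from the reactant at its lowest located minimum, by 1.2 kcal/mol. Next, in electronic energy in the gas phase, the change from B3LYP-D3(BJ)/def2-SVP to PBE0-D3(BJ)/def2-TZVP//B3LYP-D3(BJ)/def2-SVP raises the barrier, counted from the reactant at its lowest located minimum, by 1.8 kcal/mol. Finally, in electronic energy in the gas phase, the change from B3LYP-D3(BJ)/def2-SVP to ωB97X-D/def2-SVP//B3LYP-D3(BJ)/def2-SVP raises the barrier, counted from the reactant at its lowest located minimum, by 3.8 kcal/mol.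

Where does the step lead? The path ends with a reaction energy of -46.0 kcal/mol in electronic energy between the minima at the two ends of the path at B3LYP-D3(BJ)/def2-SVP in the gas phase. The step has a reaction energy of -48.6 kcal/mol in electronic energy between the minima at the two ends of the path at ωB97M-V/def2-TZVP//B3LYP-D3(BJ)/def2-SVP in the gas phase.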